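I look at the two molecules the way the forecaster did, with nothing but the drawings. The forecaster thought at once of a cycloaddition in which both new bonds would close in a single event. I start where it started and keep its reasoning apart from mine.

What can I read off the drawings myself? One molecule is `C[N:8]=[N+:4]=[N-:5]`, a chain of three nitrogens with a methyl group on N8. The other is `[NH:2]=[C:6]=O`, where C6 sits between an oxygen and N2, and N2 carries a hydrogen. The product is `C[n:8]1[n:4][n:5][nH:2][c:6]1=O`, a ring of five atoms that keeps the oxygen outside the ring. N8-C6 forms. N2-N5 forms. No bond of the starting molecules is cut. Names next: partner A is `[NH:2]=[C:6]=O`, which bears N2 and C6, and partner B is `C[N:8]=[N+:4]=[N-:5]`, which bears N4, N5 and N8.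

Now the forecaster's chain of thought. The forecaster reasoned that C6 should be the electrophilic centre, since it is flanked by oxygen and nitrogen. It reasoned that N8 would be the nucleophilic end of the three-nitrogen chain and would pair with C6. The contact between these two atoms was therefore expected to be the tighter one at the saddle point. The forecaster argued that N2 and N5 should both be electron-rich at the outset, so their contact should stay the longer of the two. For the height of the climb, the forecaster reasoned that the three-nitrogen chain would have to bend on the way, and it expected an accessible but unhurried reaction. For the place of the saddle point, the forecaster judged that both bonds would be only partial and that the ring would still be unfinished, so it should be central.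

That is the forecast. I go on to the calculation and begin with geometry. I take the carbon contact as my opening item. The optimised saddle point has an N8-C6 distance of 1.76 Å at the transition state, and at the end of the journey stands an N8-C6 distance of 1.39 Å at the product end of the path. On this length, the blind forecast of 1.95 Å for N8-C6 at the transition state was 0.19 Å too long.

Next the contact between the two nitrogens. Here I find an N2-N5 distance of 2.29 Å, against an N2-N5 distance of 1.35 Å at the product end of the path. The blind forecast of 2.35 Å for N2-N5 at the transition state was 0.06 Å too long, which counts as a hit.

Is this a true saddle point? The vibrational analysis yields a single imaginary frequency of 425i cm-1. And the path has a single stage.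

Now energy. I need a convention before I quote anything: unless something else is named, an energy here is an electronic energy at ωB97M-V/def2-TZVP on geometries from B3LYP-D3(BJ)/def2-SVP in the gas phase, and a barrier is counted from the separated molecules. I want to know what each molecule pays to reach its shape at the saddle point. For the bookkeeping, the 26.4 kcal/mol of electronic energy to distort partner A, the 18.7 kcal/mol of electronic energy to distort partner B and the electronic interaction energy of -24.5 kcal/mol between them add up to the barrier of 20.6 kcal/mol in electronic energy above the separated molecules at B3LYP-D3(BJ)/def2-SVP in the gas phase. I commit to that as the anatomy of the climb at the geometry's own level. Then the refined energy: the calculation arrives at a barrier of 24.8 kcal/mol in electronic energy above the separated molecules at ωB97M-V/def2-TZVP//B3LYP-D3(BJ)/def2-SVP in the gas phase. As to the height, the blind forecast of 24.0 kcal/mol for the barrier in electronic energy above the separated molecules at ωB97M-V/def2-TZVP//B3LYP-D3(BJ)/def2-SVP in the gas phase was 0.8 kcal/mol too low, which counts as a hit.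

How far has the bonding come at that point? Another convention is needed: charges are IAO charges and bond orders are Wiberg bond orders in the IAO basis, at B3LYP-D3(BJ)/def2-SVP. With it in hand, N8-C6 stands at 48% of its change in bond order at the transition state, and N2-N5 stands at 19% of its change in bond order. The old multiple bonds are worth a look too. I read N2-C6 with a bond order of 1.67, N4-N5 with a bond order of 2.23 and N8-N4 with a bond order of 1.37. Electrons move between the molecules as well: partner A has taken up 0.28 e of charge at the transition state. One overall measure remains, and the two forming bonds have made 33% of their change in bond order on average at the transition state. Where on the path does that put the saddle point? The blind forecast that the transition state would be central does not hold: the saddle point is early.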